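How far does the barrier of this step shift between two kinds of calculation, and what should I allow for on a next step of its class?

Start with the groups that sit at the reacting atoms in the drawn step, `CC[S:3]C.O=[N+]([O-])c1cccc([C:1](=[O:4])[O:9][OH:6])c1>>CC[S@@:3](C)=[O:6].O=[N+]([O-])c1cccc([C:1]([OH:4])=[O:9])c1`. The step drawn here, read from left to right, is an oxidation of a sulfide or thiophene at sulfur by a peracid.

S3 in ethyl methyl sulfide is a neutral sulfur with two single bonds, one to an ethyl group and one to a methyl group. The partner is meta-nitroperoxybenzoic acid. Its C1 stands on a six-membered benzene ring and carries a double bond to O4 and a single bond to O9. O9 is joined to O6, and O6 bears H6, so the peroxy acid group runs from C1 through O9 and O6 to H6. On the ring, one carbon lies between the carbon that bears C1 and the carbon that bears the nitro group. That group has a formal positive charge on its nitrogen and a formal negative charge on one of its oxygens, and none of its atoms takes part in a bond change.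

Now the changes. O6 passes from the acid to the sulfur: O6-O9 breaks and S3-O6 forms, which leaves S3 bearing the ethyl group, the methyl group and O6, drawn with a double bond and with one definite configuration at sulfur. H6 passes to the other oxygen of the group: O6-H6 breaks and H6-O4 forms. O9-C1 rises to a double bond and C1-O4 drops to a single bond, so the second product is meta-nitrobenzoic acid, with O9 as its carbonyl oxygen and O4 as its hydroxyl oxygen.

On geometries from B3LYP-D3(BJ)/def2-SVP throughout: electronic energies in the gas phase, with barriers from the complex of the two partners. The two molecules first bind to a complex that lies 11.4 kcal/mol below them at B3LYP-D3(BJ)/def2-SVP; from the separated molecules the saddle point stands at 0.8 kcal/mol: the barriers here count from the complex, where the climb starts. The depth of the complex is no sharp number here: in a double-zeta basis close partners borrow each other's basis functions, and that lowers both the complex and the transition state by a few kcal/mol against the separated molecules. At B3LYP-D3(BJ)/def2-SVP this step's barrier is 12.2 kcal/mol, at ωB97M-V/def2-TZVP 18.1 kcal/mol: a move by +5.9 kcal/mol. For that change the class's median is +6.7 kcal/mol over 75 steps computed alike; eight of ten lie between +6.0 kcal/mol and +8.0 kcal/mol; this step lies under the lower end of that span. For a next step of this class computed alike: add the class's median to the barrier at B3LYP-D3(BJ)/def2-SVP and allow for 1.3 kcal/mol: in eight of ten or more of these steps the sum lay that near the barrier at ωB97M-V/def2-TZVP. For this step the sum is 18.9 kcal/mol and the barrier at ωB97M-V/def2-TZVP 18.1 kcal/mol: 0.8 kcal/mol apart, within the allowance; the allowance is the longer of the span's two sides, so a step beyond the span's nearer end can still lie within the allowance; with nothing added the two barriers lie 5.9 kcal/mol apart; this step is one of the 75 steps counted.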